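`CS/[CH:6]=[CH:2]/[CH:7]=[CH2:4].c1cc(C[CH:8]=[O:3])ccn1`

Notes to self, one saddle point at three levels. Bonds to make: C6-C8 and C4-O3, in `CS/[CH:6]=[CH:2]/[CH:7]=[CH2:4].c1cc(C[CH:8]=[O:3])ccn1>>CS[C@@H:6]1[CH:2]=[CH:7][CH2:4][O:3][C@H:8]1Cc1ccncc1`. Nothing gets cut outright in this drawing; the rest is bookkeeping of multiple bonds. C8-O3 drops to a single bond. C6-C2 and C7-C4 each drop to a single bond, and C2-C7 rises to a double bond.

Now the partners, read off the structures. The chain C6, C2, C7, C4 is the diene: C4 is a bare methylene end, and C6 carries the sulfur with its methyl group. The aldehyde carbon C8 holds O3 and a methylene group that leads to the pyridine ring, and that ring stays untouched in the drawing. Joining C6 to C8 and C4 to O3 makes a new ring of six atoms in the product, with oxygen as its one heteroatom and the double bond at C2-C7. The sulfur group on C6 and the pyridine-bearing methylene on C8 end up on neighbouring ring atoms.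

The step drawn here, read from left to right, is a hetero-Diels-Alder reaction of a diene with a heterodienophile.

The geometries come from B3LYP-D3(BJ)/def2-SVP: the saddle point and the minima on both sides were optimised there. At the saddle point the reacting atoms form a ring of six atoms, and the shape is exo. The other two levels, ωB97M-V/def2-TZVP and ωB97X-D/def2-TZVP, are single points on those geometries. What does going to each of them do to the barrier? How high is the barrier at each level? And what happens to the reaction energy across the three?

Convention for these notes: unless the sentence names something else, read every energy as electronic energy at B3LYP-D3(BJ)/def2-SVP in the gas phase and every barrier as measured from the separated molecules.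

Taking the two single-point levels in turn, from B3LYP-D3(BJ)/def2-SVP to ωB97M-V/def2-TZVP//B3LYP-D3(BJ)/def2-SVP the barrier, counted from the separated molecules, rises by 6.7 kcal/mol; both barriers are in electronic energy in the gas phase. Then the second single-point level: from B3LYP-D3(BJ)/def2-SVP to ωB97X-D/def2-TZVP//B3LYP-D3(BJ)/def2-SVP the barrier, counted from the separated molecules, rises by 8.7 kcal/mol; both barriers are in electronic energy in the gas phase.

On to the height of the saddle point itself: with the saddle point and the minima on both sides kept as optimised at B3LYP-D3(BJ)/def2-SVP, the barrier in electronic energy above the separated molecules in the gas phase comes to 17.8 kcal/mol at B3LYP-D3(BJ)/def2-SVP, 24.5 kcal/mol at ωB97M-V/def2-TZVP and 26.5 kcal/mol at ωB97X-D/def2-TZVP.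

Now the product side, the new six-membered ring against the two starting molecules. The calculation has a reaction energy of -28.0 kcal/mol at B3LYP-D3(BJ)/def2-SVP in the gas phase, in electronic energy, between the separate, relaxed molecules of the two sides. The next single point brings a reaction energy of -28.8 kcal/mol at ωB97M-V/def2-TZVP//B3LYP-D3(BJ)/def2-SVP in the gas phase, in electronic energy, between the separate, relaxed molecules of the two sides. Last comes a reaction energy of -26.3 kcal/mol at ωB97X-D/def2-TZVP//B3LYP-D3(BJ)/def2-SVP in the gas phase, in electronic energy, between the separate, relaxed molecules of the two sides.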